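The question is which bonds change between the labelled atoms in `[F:7][C:3][F:5].CC[C:6]#[C:8]C(=O)OC>>CC[C:6]1=[C:8](C(=O)OC)[C@:3]1([F:7])[F:5]`, and what correction the barrier of this step carries.

In `[F:7][C:3][F:5]` the reacting carbon C3 has two bonds as drawn, both to fluorine, F5 and F7. In `CC[C:6]#[C:8]C(=O)OC` the reacting atoms C6 and C8 are the two ends of a carbon-carbon triple bond: C6 bears an ethyl group, and C8 bears a methyl ester group, attached through its carbonyl carbon.

The step drawn here, read from left to right, is an addition of a singlet carbene to an alkyne (a cyclopropene forms).

Two bonds form, both at C3: C3-C6 and C3-C8, one to each end of the triple bond. C6-C8 drops to a double bond. The product `CC[C:6]1=[C:8](C(=O)OC)[C:3]1([F:7])[F:5]` holds a new three-membered ring of C3, C6 and C8, in which C3 bears both fluorine atoms, C6 the ethyl group and C8 the ester group.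

Measured from the separated molecules, the two barriers share one level, B3LYP-D3(BJ)/def2-SVP in the gas phase, which also gave geometries and harmonic frequencies; in this class two molecules meet at the saddle point. Zero-point energy is what a molecule's vibrations keep at absolute zero; a barrier takes in its change from starting point to saddle point. In electronic energy the barrier is 3.0 kcal/mol, with zero-point energy 3.9 kcal/mol: this step's correction comes to +0.9 kcal/mol. Counted over 94 of the class's steps, the correction has a median of +0.8 kcal/mol; the middle four fifths reach from +0.6 kcal/mol to +0.9 kcal/mol; the step told here lies at the upper end of that range. With only the electronic barrier of a further step in hand: add 0.8 kcal/mol, keep 0.2 kcal/mol as margin; at least four of five counted steps lay inside. On this step the rule predicts 3.8 kcal/mol, the calculation finds 3.9 kcal/mol, 0.1 kcal/mol away, inside the margin.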